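In `C[C:5]([CH3:6])=[C:10](C)[CH-:4][N+:2]#[C:8]C#N>>C[C:5](=[CH2:6])/[C:10](C)=[CH:4]\[N:2]=[CH:8]\C#N`, the bond H6-C8 has to be made and the bond H6-C6 has to be broken. The step drawn here, read from left to right, is a [1,6] shift of hydrogen from a methyl group, cis to the dipole on the far carbon of the vinyl group, to the nitrile carbon of a C-vinyl nitrile ylide, giving a 2-azatriene. The reactant `C[C:5]([CH3:6])=[C:10](C)[CH-:4][N+:2]#[C:8]C#N` carries its formal charges on adjacent atoms: a negative charge on C4, which bears one hydrogen, and a positive charge on N2, which is triply bonded to C8. C8 bears the cyano group. C4 is also bonded to C10, which bears a methyl group and is double-bonded to C5. C5 bears two methyl groups, and one of them, C6, holds H6. The product `[CH2:6]=[C:5](C)/[C:10](C)=[CH:4]\[N:2]=[CH:8]\C#N` has no formal charges. C8 now bears the former H6 and the cyano group and is double-bonded to N2. C6 is now a methylene end, and C6-C5 rises to a double bond. C10-C4 rises to a double bond and C5-C10 drops to a single bond. Counted from the reactant at its lowest located minimum: electronic energies, gas phase, geometries from B3LYP-D3(BJ)/def2-SVP throughout. From B3LYP/def2-SVP to B3LYP-D3(BJ)/def2-SVP this step's barrier goes from 15.6 kcal/mol to 13.9 kcal/mol: by -1.7 kcal/mol. The median move among 166 steps of its class computed alike is -1.9 kcal/mol; between -3.2 kcal/mol and -0.7 kcal/mol fall eight of ten moves: this step lies inside that span. For a next step computed alike expect the barrier at B3LYP-D3(BJ)/def2-SVP within 1.3 kcal/mol of its barrier at B3LYP/def2-SVP plus the class's median: it held in eight of ten or more of these steps. Taken as it is, this step's barrier at B3LYP/def2-SVP misses the one at B3LYP-D3(BJ)/def2-SVP by 1.7 kcal/mol; with the median added the sum reads 13.7 kcal/mol and misses by 0.2 kcal/mol: within the allowance. The 166 steps counted include this step.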